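In `FC(F)(F)c1cccc(C[S@H+:5][SiH2-:2])c1>>FC(F)(F)c1cccc(C[S:5][SiH3:2])c1`, the bond you have to make is Si2-H5 and the bond you have to break is S5-H5. The step drawn here, read from left to right, is a shift of a hydrogen from sulfur to silicon in the Lewis adduct of a silylene with a single thiol molecule, the second half of the insertion into the S-H bond, computed in the gas phase. What do you see in the reactant, `FC(F)(F)c1cccc(C[SH+:5][SiH2-:2])c1`? Look at S5 to begin with: it carries a formal positive charge and three substituents, namely H5, Si2 and a methylene carbon, and the drawing gives this sulfur a defined configuration. Now look at Si2: it carries a formal negative charge, and besides S5 it holds two hydrogens of its own. The two formal charges therefore stand on neighbouring atoms, and H5 starts out on the positive one. What lies beyond the reacting atoms? The methylene carbon links S5 to a benzene ring, and that ring bears a trifluoromethyl group meta to the methylene carbon. And what is new in the product, `FC(F)(F)c1cccc(C[S:5][SiH3:2])c1`? Si2 now bears three hydrogens, the former H5 among them, S5 bears none, and you are looking at a neutral molecule with neither formal charge left.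

Harmonic frequencies, geometries and energies all come from B3LYP-D3(BJ)/def2-SVP; an ideal gas, 1 atm, 298.15 K; both barriers are heights above the reactant at its lowest located minimum; throughout this class one molecule passes through the saddle point. To the electronic barrier are added the changes in zero-point energy and thermal enthalpy and the entropy term, which is minus the temperature times the change in entropy. This step shows 15.1 kcal/mol as electronic barrier and 12.9 kcal/mol in free energy, hence a correction of -2.2 kcal/mol. The median of the corrections over 141 counted steps of this class is -2.2 kcal/mol; between -2.8 kcal/mol and -1.7 kcal/mol lie four of five; the step told here lies inside that range. With only the electronic barrier of a further step in hand: take off 2.2 kcal/mol, keep 0.6 kcal/mol as margin; at least four of five counted steps lay inside. Here: 12.9 kcal/mol with the median correction, 12.9 kcal/mol by the calculation: 0.0 kcal/mol apart, inside the margin.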